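`C[Si](C)(C)[C@H:7]1[C:9](=O)[CH:3]=[C:1]1c1ncco1>>C[Si](C)(C)/[CH:7]=[C:1](\c1ncco1)[CH:3]=[C:9]=O` is the oxazol-2-yl member and `C[Si](C)(C)[C@@H:7]1[C:9](=O)[CH:3]=[C:1]1C(F)F>>C[Si](C)(C)/[CH:7]=[C:1](\C(F)F)[CH:3]=[C:9]=O` is the difluoromethyl member. The two reactions shown share their class: either one, taken from left to right as drawn, is an electrocyclic ring opening of a cyclobutenone to a vinylketene.

One group separates the two structures: the oxazol-2-yl member has an oxazol-2-yl group on C1, and the difluoromethyl member has a difluoromethyl group there. For both members, the left-hand side is a four-membered ring of C1, C3, C9 and C7. C3-C1 is the ring's double bond, C9 is the carbonyl carbon, and C7 carries the trimethylsilyl group and a hydrogen. The right-hand side of both is an open chain, C7, C1, C3, C9, with the oxygen on C9 closing off a ketene unit. Now bond by bond, once for both members. C9-C7 breaks, and that opens the ring. C1-C7 rises to a double bond. C9-C3 rises to a double bond, so C9 ends with two double bonds, one to C3 and one to oxygen. C3-C1 drops to a single bond. The changed group sits directly on C1, an atom whose bonds change, on both sides. On the left-hand side C1 is a ring atom between C3 and C7; on the right-hand side it is an inner chain atom between those two.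

Both reaction energies are defined alike: the difference between the reactant and the product, each at its lowest located minimum, with the left-hand side subtracted; structures are not part of the comparison: reactants and products are those optimised at B3LYP-D3(BJ)/def2-SVP for both levels; reaction energies are ranked with their signs, the more negative being the lower, and not ranked at 1.0 kcal/mol or less apart; neither the kind of energy nor the medium changes: each number is an electronic reaction energy in the gas phase. At B3LYP-D3(BJ)/def2-SVP the reaction energy of the oxazol-2-yl member is -1.5 kcal/mol and that of the difluoromethyl member -3.1 kcal/mol: the difluoromethyl member is lower in reaction energy by 1.6 kcal/mol. The reaction energies at B3LYP-D3(BJ)/def2-TZVP are -3.1 kcal/mol (the oxazol-2-yl member) and -6.3 kcal/mol (the difluoromethyl member); the difluoromethyl member's reaction energy is the lower of the two, by 3.2 kcal/mol. Subtracting the oxazol-2-yl member's reaction energy from the difluoromethyl member's gives the energy of a formal exchange: the difluoromethyl member's reaction forwards, the oxazol-2-yl member's backwards. The step from B3LYP-D3(BJ)/def2-SVP to B3LYP-D3(BJ)/def2-TZVP changes the reaction energy of the oxazol-2-yl member by -1.6 kcal/mol and that of the difluoromethyl member by -3.2 kcal/mol; the difference reads -1.6 kcal/mol at B3LYP-D3(BJ)/def2-SVP and -3.2 kcal/mol at B3LYP-D3(BJ)/def2-TZVP and so changes by 1.6 kcal/mol. The count for this class covers 350 pairs built from 307 reactions: the median sizes are 1.9 kcal/mol for the shift of a reaction energy and 0.7 kcal/mol for the change of a difference; in eight pairs out of ten the change stays at 1.4 kcal/mol or less; a lower member is named at B3LYP-D3(BJ)/def2-SVP in 259 pairs; at B3LYP-D3(BJ)/def2-TZVP that member stays lower in 220, gives way in none, and the call is too close in 39; this pair is part of that count. If the pair is a new one of this class, take the difference at B3LYP-D3(BJ)/def2-TZVP to be its value at B3LYP-D3(BJ)/def2-SVP: within 1.4 kcal/mol of that value eight times out of ten; the lower member stays the lower in 220 of 259 pairs that can be ranked; for a single reaction energy the median shift is 1.9 kcal/mol, two times the difference's 0.7 kcal/mol or more; the 1.4 kcal/mol reflects how the differences scatter, not how accurate either level is. This pair's own difference changes by 1.6 kcal/mol between the two settings, outside the rule's 1.4 kcal/mol; at B3LYP-D3(BJ)/def2-SVP as at B3LYP-D3(BJ)/def2-TZVP, the lower reaction energy belongs to the difluoromethyl member.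

How often such an estimate holds was counted on some computed cases of the class; for further cases it may hold less often.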